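Take the structures as drawn, and begin with the groups on and beside the reacting atoms: `CC(C)C[C:1]1=[CH:7][CH2:8]O[CH2:9]1>>CC(C)C[c:1]1[cH:7][cH:8]o[cH:9]1.[H][H]`. The step drawn here, read from left to right, is a loss of dihydrogen from a five-membered ring (a 1,4-elimination across the ring).

What does the reactant carry? It is a dihydrofuran, a ring of four carbons and one oxygen, with one carbon-carbon double bond, drawn between C1 and C7. C1 bears an isobutyl group: a methylene carbon joined to the ring, and beyond it a carbon with two methyl groups. C7 bears one hydrogen and nothing else.

Which atoms give up hydrogen? C8 and C9, the two ring carbons bonded to the oxygen. Each is drawn with two hydrogens, and each keeps one of them. H8 is the one that goes from C8, and H9 is the one that goes from C9. So the ring oxygen stands on both carbons that lose a hydrogen. What are their other neighbours? C9 is bonded to C1, the carbon with the isobutyl group, while C8 is bonded to C7, the carbon with just its hydrogen.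

Now the bonds, one at a time. Which break? Two: H8-C8 breaks and C9-H9 breaks. Which forms? One: H8-H9 is the new bond, and it makes the dihydrogen molecule that leaves as the small product. What happens inside the ring? C8-C7 rises to a double bond, C1-C9 rises to a double bond, and C7-C1 drops to a single bond. The reactant's one ring double bond has become two, and they stand on either side of the oxygen's neighbours: C8 and C9 are now both double-bonded carbons.

What stays as it was? The two carbon-oxygen bonds of the ring stay in place, and the isobutyl group stays on C1. No atom carries a formal charge on either side of the arrow. What comes out, then? A furan ring with the isobutyl group on C1, the ring carbon next to C9, and one molecule of dihydrogen.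

Energies are electronic, at B3LYP-D3(BJ)/def2-SVP in the gas phase, counted from the minimum at the reactant end of the path; how far a bond has come means the share made of its change in Wiberg bond order between the path's two ends. 50.9 kcal/mol up to the saddle point, +12.7 kcal/mol from end to end of the path. The saddle point has H8-H9 at 1.06 Å (bond order 0.42), H8-C8 at 1.51 Å (bond order 0.46) and C9-H9 at 1.51 Å (bond order 0.46). The 128 steps of its class, computed alike, have a median of 47% for how far the three forming and breaking bonds have come at the saddle point, and eight of ten lie between 45% and 55%; here it is 48% on the mean: this step lies inside that span. Cut in two at their median reaction energy, +10.1 kcal/mol, these steps part so: the less uphill half has its saddle points at a median of 45%, the other half at 48%: in this class the bonds have come less far at the saddle points of the less uphill steps; this step is of the more uphill half. From class to class: of the 87 classes computed alike, the third whose median reaction energies are the most downhill (-107.9 kcal/mol to -31.5 kcal/mol) has its classes' saddle points at a median of 27%, the middle third 39%, the third at the uphill end (-9.5 kcal/mol to +39.7 kcal/mol) 51%; this step's class, at +10.1 kcal/mol, is of the last third; for related steps textbooks know this direction, the more downhill the earlier the saddle point, as the Hammond postulate. On a next step of this step's class allow for 8 points to either side of the class's median: eight of ten or more of its steps lie within that; less far the less uphill that next step is.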